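Two small molecules stand on the left, and the groups at their reacting atoms can be read straight off the drawing: `C[C:7](=O)[NH2:3].N=[C:4]=[O:9]>>[H]/N=[C:4](\[O:9][C:7](C)=O)[NH2:3]`. Steps of two public data sets, computed anew, with the same pattern of forming, breaking and order-changing bonds between the same elements make up its class.

One partner is acetamide, `C[C:7](=O)[NH2:3]`. Its carbonyl carbon, C7, carries a methyl group and a doubly bonded oxygen, and it is joined by a single bond to N3, the nitrogen of an amino group with two hydrogens on it. The other partner is isocyanic acid, `N=[C:4]=[O:9]`. Its central carbon, C4, has two double bonds and nothing else on it: one goes to O9, a terminal oxygen, and one goes to a nitrogen that bears one hydrogen. Neither molecule holds a ring or a formal charge.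

Two bonds form in this step, C4-N3 and C7-O9. One bond breaks, C7-N3. C4-O9 drops to a single bond. N3 therefore changes partner, from C7 to C4, and O9 stays on C4 and gains C7 as a second neighbour. At the saddle point the reacting atoms form a ring of four atoms, C7, N3, C4 and O9. No hydrogen changes place: N3 keeps its two hydrogens, and the other nitrogen keeps its one, along with its double bond to C4. The methyl group and the doubly bonded oxygen stay on C7.

The product is `[H]/N=[C:4](\[O:9][C:7](C)=O)[NH2:3]`. In it C4 bears the amino group, and O9 carries the acetyl group and links it to C4.

Both barriers are electronic energies in the gas phase, counted from the separated molecules, on geometries from B3LYP-D3(BJ)/def2-SVP. The barrier of this step: 38.7 kcal/mol at B3LYP/def2-SVP; 34.5 kcal/mol at B3LYP-D3(BJ)/def2-SVP; the move, -4.2 kcal/mol. Over 121 steps of the class, computed alike, that change has a median of -5.4 kcal/mol; its middle eight tenths run from -7.3 kcal/mol to -4.1 kcal/mol: this step lies inside that span. The barrier at B3LYP/def2-SVP with the class's median added came within 1.9 kcal/mol of the barrier at B3LYP-D3(BJ)/def2-SVP in eight of ten or more of these steps: allow for as much on a next step of the class. For this step the sum is 33.3 kcal/mol and the barrier at B3LYP-D3(BJ)/def2-SVP 34.5 kcal/mol: 1.2 kcal/mol apart, within the allowance; with nothing added the two barriers lie 4.2 kcal/mol apart; this step is one of the 121 steps counted.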